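`CC(C)/[CH:4]=[S+:1]/[O-:5].C[C:9]#[C:2]c1ccoc1`

Five atoms make up the ring in which the bonds change: C4, S1 and O5 from one molecule, C9 and C2 from the other. The first molecule is `CC(C)/[CH:4]=[S+:1]/[O-:5]`. An isopropyl group sits on C4, which also carries one hydrogen and is double-bonded to S1. As drawn, S1 holds a positive charge and O5, attached to S1, a negative one. The isopropyl group and O5 are drawn on opposite sides of the double bond. The second molecule is `C[C:9]#[C:2]c1ccoc1`, in which C9 and C2 are the two ends of a triple bond. C9 carries a methyl group. C2 carries a furan ring, joined through a ring carbon one atom removed from the ring oxygen.

The two molecules join end to end, and two bonds form in the same step: C4-C9 forms at the methyl-bearing carbon, and O5-C2 forms at the furan-bearing carbon. C4-S1 drops to a single bond, and C9-C2 goes from a triple bond to a double bond. The product is `CC(C)[C@H:4]1[S:1][O:5][C:2](c2ccoc2)=[C:9]1C`, a five-membered ring that runs C4, S1, O5, C2, C9 and back to C4. The drawn charges on sulfur and oxygen are gone. C4 keeps its isopropyl group and its hydrogen, and it is now a stereocentre, drawn as one hand. C9 keeps the methyl group, and C2 keeps the furan ring, so these two groups stand on the two ends of the ring's double bond. O5 is attached directly to that double bond at C2, and the methyl-bearing carbon C9 is the neighbour of C4. The furan ring appears unchanged in the product.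

A card of this reaction's class is counted over 39 reactions that we have computed ourselves, each with a path that joins its two ends; each is, as drawn, a 1,3-dipolar cycloaddition of a sulfine (a thiocarbonyl oxide) to an alkyne; all of them pair a thiocarbonyl S-oxide with an internal alkyne, and vary in the group trans to the oxygen on the thiocarbonyl S-oxide's hydrogen-bearing carbon and in the group on the triple bond across from the methyl group. A barrier counts from the separated molecules; all energies are electronic, at ωB97M-V/def2-TZVP//B3LYP-D3(BJ)/def2-SVP in the gas phase. Eight of ten barriers of the card lie between 17.9 kcal/mol and 24.1 kcal/mol; the median is 21.2 kcal/mol. With each member left out in turn, the median of the others misses its barrier by 2.0 kcal/mol on the mean and comes within two kcal/mol for 49% of them. Left out in its turn, this reaction is given 21.2 kcal/mol. Its calculated barrier is 24.1 kcal/mol. Among the card's barriers this one lies at the upper edge of the span that holds eight of ten. The estimate is 2.9 kcal/mol too low; this miss is larger than the card's mean error, 2.0 kcal/mol. At the saddle point, C4-C9 measures 2.16 Å to 2.31 Å in eight of ten of the card's reactions, 2.28 Å by the card's estimate and 2.21 Å in the calculation; O5-C2 measures 2.09 Å to 2.28 Å in eight of ten of the card's reactions, 2.20 Å by the card's estimate and 2.24 Å in the calculation. Judged by how far the bond changes have come, the transition state is early.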